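Which number is "the barrier" of `COC(=O)c1ccc(-c2ccc(-[c:1]3[n:8][s:6][c:7](=O)[o:4]3)o2)cc1>>COC(=O)c1ccc(-c2ccc([C:1]#[N+:8][S-:6])o2)cc1.O=[C:7]=[O:4]`, when one saddle point seems to carry several of them?

Let us begin with the bonds, read straight off the drawing. C1-O4 breaks, and S6-C7 breaks. Those are the two bonds that go, and the right-hand side shows no new connection between atoms. Two bonds that stay change their drawn order: C1-N8 appears as a triple bond in the product, and C7-O4 rises to a double bond. The ring of five atoms opens, and the other two rings and the ester group are drawn alike on both sides of the arrow.

As drawn, from left to right, this step is a loss of carbon dioxide from a 1,3,4-oxathiazol-2-one to a nitrile sulfide.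

Now to your question, which really is several questions. How high does the saddle point stand above the reactant? What becomes of that height as we pass from one kind of energy to another? What happens if we keep the structures and change the method? And what does a continuum solvent do to it?

We fix a reference first: what follows is electronic energy at ωB97M-V/def2-TZVP on geometries from B3LYP-D3(BJ)/def2-SVP in the gas phase wherever nothing else is named, with each barrier counted from the reactant at its lowest located minimum. On that footing the step has a barrier in electronic energy above the reactant at its lowest located minimum at ωB97M-V/def2-TZVP//B3LYP-D3(BJ)/def2-SVP in the gas phase that comes to 43.6 kcal/mol.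

Take the kinds of energy one at a time, keeping in mind that the saddle point itself stays the same throughout. Zero-point energy is the vibrational energy that a molecule keeps even in its lowest vibrational state. Counting it, the step has a barrier in electronic energy with zero-point energy above the reactant at its lowest located minimum at ωB97M-V/def2-TZVP//B3LYP-D3(BJ)/def2-SVP in the gas phase that comes to 41.5 kcal/mol. Enthalpy comes next, with a barrier in enthalpy above the reactant at its lowest located minimum at ωB97M-V/def2-TZVP//B3LYP-D3(BJ)/def2-SVP in the gas phase that comes to 42.0 kcal/mol. The calculation then reaches free energy, with a barrier in free energy (harmonic, 1 atm) above the reactant at its lowest located minimum at ωB97M-V/def2-TZVP//B3LYP-D3(BJ)/def2-SVP in the gas phase that comes to 39.6 kcal/mol. Giving the low modes their own treatment yields a barrier in free energy (low modes after Grimme, 1 atm) above the reactant at its lowest located minimum at ωB97M-V/def2-TZVP//B3LYP-D3(BJ)/def2-SVP in the gas phase that comes to 40.3 kcal/mol. The standard state is the remaining choice, and here the step has a barrier in free energy (harmonic, 1 M) above the reactant at its lowest located minimum at ωB97M-V/def2-TZVP//B3LYP-D3(BJ)/def2-SVP in the gas phase that comes to 39.6 kcal/mol, beside a barrier in free energy (low modes after Grimme, 1 M) above the reactant at its lowest located minimum at ωB97M-V/def2-TZVP//B3LYP-D3(BJ)/def2-SVP in the gas phase that comes to 40.3 kcal/mol.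

Now return to the bare electronic energy and change the method instead. Keeping the structures of the saddle point and of the minima on both sides as B3LYP-D3(BJ)/def2-SVP gave them, the barrier in electronic energy above the reactant at its lowest located minimum in the gas phase is 35.2 kcal/mol at B3LYP-D3(BJ)/def2-SVP, 35.0 kcal/mol at B3LYP-D3(BJ)/def2-TZVP, 43.2 kcal/mol at M06-2X/6-31G(d), 42.4 kcal/mol at ωB97X-D/def2-SVP and 43.6 kcal/mol at ωB97M-V/def2-TZVP. Each of these can also be set against the level that supplied the geometries. In that comparison, going from B3LYP-D3(BJ)/def2-SVP to B3LYP-D3(BJ)/def2-TZVP//B3LYP-D3(BJ)/def2-SVP, in electronic energy in the gas phase, moves the barrier, counted from the reactant at its lowest located minimum, by 0.2 kcal/mol, which counts as about the same. Likewise, going from B3LYP-D3(BJ)/def2-SVP to M06-2X/6-31G(d)//B3LYP-D3(BJ)/def2-SVP, in electronic energy in the gas phase, raises the barrier, counted from the reactant at its lowest located minimum, by 8.0 kcal/mol. The remaining comparison is this one: going from B3LYP-D3(BJ)/def2-SVP to ωB97X-D/def2-SVP//B3LYP-D3(BJ)/def2-SVP, in electronic energy in the gas phase, raises the barrier, counted from the reactant at its lowest located minimum, by 7.2 kcal/mol.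

Continuum solvent comes at the end of the tour, with two models for each of two solvents. For the first solvent, going from the gas phase to a conductor-like polarizable continuum model of acetonitrile at B3LYP-D3(BJ)/def2-SVP, in electronic energy, moves the barrier, counted from the reactant at its lowest located minimum, by 0.0 kcal/mol, which counts as about the same, and going from the gas phase to the SMD (solvation model based on density) continuum model of acetonitrile at B3LYP-D3(BJ)/def2-SVP, in electronic energy, moves the barrier, counted from the reactant at its lowest located minimum, by 0.3 kcal/mol, which counts as about the same. For the second, going from the gas phase to a conductor-like polarizable continuum model of toluene at B3LYP-D3(BJ)/def2-SVP, in electronic energy, moves the barrier, counted from the reactant at its lowest located minimum, by 0.1 kcal/mol, which counts as about the same, and going from the gas phase to the SMD (solvation model based on density) continuum model of toluene at B3LYP-D3(BJ)/def2-SVP, in electronic energy, moves the barrier, counted from the reactant at its lowest located minimum, by 0.4 kcal/mol, which counts as about the same.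

Finally, consider where the step leads. The path has a reaction energy in electronic energy between the minima at the two ends of the path at B3LYP-D3(BJ)/def2-SVP in the gas phase that comes to 7.7 kcal/mol. The step also shows a reaction energy in electronic energy between the minima at the two ends of the path at ωB97M-V/def2-TZVP//B3LYP-D3(BJ)/def2-SVP in the gas phase that comes to 17.9 kcal/mol.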